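Which groups sit on the reacting atoms of `C[C:3](C)=[C:7]=O.C[C:5]#[C:9]C#N>>C[C:3]1(C)[C:7](=O)[C:5](C)=[C:9]1C#N`?

The step drawn here, read from left to right, is a [2+2] cycloaddition of a ketene with an alkyne to a cyclobutenone.

What does the ketene carry? Two methyl groups stand on C3, and C3 is joined by a double bond to C7. C7 bears no group of its own: its two double bonds run to C3 and to oxygen.

What does the alkyne carry? A group stands at each end of its triple bond. C5 bears a methyl group and C9 bears a cyano group, so the two alkyne carbons differ. Neither of them bears a hydrogen, and neither does C3 or C7.

Which atoms of the two molecules are joined? C3, the carbon with the two methyl groups, is joined to C9, the alkyne carbon with the cyano group, and C3-C9 forms. C7 is joined to C5, the alkyne carbon with the methyl group, and C7-C5 forms.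

What becomes of the bonds already present? C3-C7 drops to a single bond. C5-C9, a triple bond in the alkyne, is a double bond in the product. The bond from C7 to oxygen is a double bond on both sides of the reaction as drawn.

What is new in the product? It has a four-membered ring of C3, C7, C5 and C9. C3 is a ring carbon with two methyl groups, C7 a ring carbonyl carbon, and the ring double bond has the methyl group on C5 and the cyano group on C9.

Geometries from B3LYP-D3(BJ)/def2-SVP; on them electronic energies in the gas phase, barriers from the separated molecules. The barrier of this step: 30.0 kcal/mol at M06-2X/def2-TZVP; 30.0 kcal/mol at ωB97M-V/def2-TZVP; the move, 0.0 kcal/mol. The class's own record, 65 steps computed alike: a median move of -0.9 kcal/mol, eight of ten from -1.5 kcal/mol to 0.0 kcal/mol: this step lies at the upper edge of that span. What to allow for on a next step of this class computed alike: 0.9 kcal/mol around the barrier at M06-2X/def2-TZVP with the class's median added, as in eight of ten or more of these steps. For this step too the sum came within the allowance: 29.1 kcal/mol, 0.9 kcal/mol from its barrier at ωB97M-V/def2-TZVP; with nothing added the two barriers lie 0.0 kcal/mol apart; this step is one of the 65 steps counted.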